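Across each step every atom keeps its bonds, and start and end are drawn alike, with only a turn about one ring-to-ring bond between them. The molecules are `c1cc2c(Oc3c([c:8]([c:4]([cH:6]c3)-[c:3]3[n:2]4c(cc[cH:1]3)nc[cH:7]4)C)C)nccc2o1`, case A, and `c1(sccn1)-c1nn(-c2cc([n:10][c:14]3[n:11](-[c:12]4[c:17]([CH3:16])cc(c[cH:18]4)OC)[cH:9]cc32)C)cc1`, case B.

Each shows the passage of two linked aromatic rings through one plane. On one side of each axis stands a benzene ring, and on the other a pair of fused rings containing nitrogen. The origin of geometries and energies is a neural network potential, OrbMol v2. The axes differ in kind: C3-C4 joins carbon to carbon and enters the pyridine ring of its fused pair beside the shared nitrogen N2, whereas N11-C12 leaves N11, the nitrogen of a pyrrole ring.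

The answer now takes each drawing in turn, beginning with the atoms flanking the axis in case A. Around C3-C4 of case A, C8 bears a methyl group, C6 bears a hydrogen, N2 belongs to a fused ring and C1 bears a hydrogen. To bring both rings into one plane, these flanking atoms must go by each other in pairs. At the top N2 of case A faces C6 and C1 faces C8. At the top the twist of one ring against the other of case A comes to 3°; it is about 70° at the outset and about 70° at the finish. On the drawing, H7 sits on the carbon of the five-membered ring bonded to N2, and H6 sits on C6. On the edge where N2 of case A faces C6, the closest contact at the top is H7···H6 at 1.68 Å. The measure is gas-phase electronic energy, from the first minimum. The calculation returns a barrier of 21.7 kcal/mol for case A. Each barrier comes from one starting conformer only. The end minus the start of case A is 0.1 kcal/mol, too little to call one the lower.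

Case B presents a different set of flanking atoms. Around N11-C12 of case B, C14 belongs to a fused ring, C9 bears a hydrogen, C17 bears a methyl group and C18 bears a hydrogen. Going through the plane brings C14 of case B past C18 and C9 past C17. At the top the angle between the two ring planes of case B comes to 0°; it is about 70° at the outset and about 70° at the finish. The dihedral angle C14-N11-C12-C17 of case B measures 180° at the top. The drawing places N10 in the pyridine ring, bonded to C14, and H18 on C18. At the top, where C14 of case B meets C18, N10···H18 is down to 2.04 Å. On the other edge, H9 sits on C9 and H16 on the methyl group at C17. On the edge where C9 of case B faces C17, the closest contact at the top is H9···H16 at 1.96 Å. N11-C12 of case B is 1.43 Å at the outset, 1.44 Å at the top and 1.43 Å at the finish. The angle N11-C12-C18 of case B moves from 119° through 118° at the top to 119°. The energies then yield a climb of 10.6 kcal/mol to the saddle point for case B. The end minus the start of case B comes to 0.0 kcal/mol, and the two count as level.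

The comparison can now be stated. Case A has the higher barrier, 11.1 kcal/mol above that of case B. The axis, its flanking atoms and the rings beyond all change from one case to the other. These are different molecules, so a gap in barrier need not come from the axis alone. The answer also rests on the search as it was carried out. Each molecule has a single computed transition state here, and more may exist. Finally, the energies carry the character of their source. The potential imitates ωB97M-V in def2-TZVPD.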